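`C[Si](C)(C)O[C@:8]1(C)[CH2:9][CH:7]=[N:5]1>>C[Si](C)(C)O/[C:8](C)=[N:5]/[CH:7]=[CH2:9]`

`CC(=O)O[C@:8]1(C)[CH2:9][CH:7]=[N:5]1>>CC(=O)O/[C:8](C)=[N:5]/[CH:7]=[CH2:9]`

Each of the two reactions drawn here, read from left to right, is a four-electron ring opening of a 1-azetine.

What stays the same in the trimethylsiloxy member and the acetoxy member is the reacting core. Each starting molecule is a four-membered ring of one nitrogen and three carbons, with one carbon-nitrogen double bond in the ring. Around the ring, N5 is doubly bonded to C7, C7 is joined to the methylene carbon C9, C9 to the quaternary carbon C8, and C8 back to N5. C8 also carries a methyl group in both members. In each reaction C9-C8 breaks and no new bond forms, so the ring opens. In the same step C7-N5 drops to a single bond, while C9-C7 and N5-C8 each rise to a double bond. Each product is an open chain running C9, C7, N5, C8, with a terminal methylene at C9 and two double bonds separated by the single bond C7-N5. The one group that differs is the other substituent on C8, joined to it through an oxygen. In the trimethylsiloxy member that oxygen carries a silicon bearing three methyl groups; in the acetoxy member it carries an acetyl group. This group stands directly on C8, an atom at which a ring bond breaks, and it stays there in the product.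

For either member a barrier is the height above the reactant at its lowest located minimum; at 1.0 kcal/mol or less a gap counts as too close to call; each structure is the one optimised at B3LYP-D3(BJ)/def2-SVP, whatever the level of its energy; the barriers are told in electronic energy, in the gas phase.

The trimethylsiloxy member comes to a barrier of 23.3 kcal/mol at B3LYP/def2-SVP, the acetoxy member to one of 28.8 kcal/mol: the trimethylsiloxy member has the lower one, by 5.5 kcal/mol.

For the trimethylsiloxy member the barrier at B3LYP-D3(BJ)/def2-SVP is 23.2 kcal/mol, for the acetoxy member it is 28.8 kcal/mol; between the two lies a gap of 5.6 kcal/mol, the trimethylsiloxy member being the lower.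

The barriers move by -0.1 kcal/mol for the trimethylsiloxy member and by 0.0 kcal/mol for the acetoxy member between B3LYP/def2-SVP and B3LYP-D3(BJ)/def2-SVP; with its sign, as the acetoxy member's barrier less the trimethylsiloxy member's, the gap reads +5.5 kcal/mol and then +5.6 kcal/mol: a move of 0.1 kcal/mol.

Among 399 counted pairs that 336 reactions of the class form, a barrier's move has a median size of 0.3 kcal/mol, a gap's move one of 0.2 kcal/mol, and eight of ten gaps move by no more than 0.8 kcal/mol; counted over the 266 pairs whose gap is called at B3LYP/def2-SVP: the same order at B3LYP-D3(BJ)/def2-SVP in 254, the other order in none, too close to call in 12; this pair is among those counted.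

When a further pair of the class is taken up, the gap at B3LYP-D3(BJ)/def2-SVP is estimated as the gap at B3LYP/def2-SVP, plus or minus 0.8 kcal/mol in eight cases of ten; against a gap's 0.2 kcal/mol, a barrier's own median move is 0.3 kcal/mol: more, but not twice as much; these numbers are on the change of level alone, not on how true either level is.

Worked on this pair: a move of 0.1 kcal/mol, within the 0.8 kcal/mol that eight of ten keep; the trimethylsiloxy member has the lower barrier at B3LYP/def2-SVP and at B3LYP-D3(BJ)/def2-SVP alike: the order holds.

How often such an estimate holds was counted on some computed cases of the class; for further cases it may hold less often.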